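`CC(C)/[CH:2]=[S+:8]/[O-:9].c1coc([CH:7]=[CH2:6])c1>>CC(C)[C@@H:2]1[S:8][O:9][CH2:6][C@H:7]1c1ccco1` and `CC(C)/[CH:2]=[S+:8]/[O-:9].CN(C)C(=O)[CH:7]=[CH2:6]>>CC(C)[C@@H:2]1[S:8][O:9][CH2:6][C@H:7]1C(=O)N(C)C`.

As drawn, from left to right, either reaction is a 1,3-dipolar cycloaddition of a sulfine (a thiocarbonyl oxide) to an alkene.

Same in both: the sulfine. C2 carries one hydrogen and an isopropyl group and is double-bonded to S8; S8 has the formal plus charge and a single bond to O9, which has the formal minus charge. Also the same: the methylene end of the alkene, C6, double-bonded to C7, and the one hydrogen on C7. Two bonds form, C2-C7 and O9-C6, and no bond breaks outright: C2-S8 drops to a single bond, and C7-C6 drops to a single bond. The new ring runs C2, S8, O9, C6, C7, five atoms, and the formal charges are gone. The one change is the group on C7, an atom that gains a bond. In the 2-furyl member it is a furan ring, attached through the ring carbon next to the ring oxygen. In the dimethylcarbamoyl member it is an amide carbonyl, with its carbon attached to C7 and two methyl groups on its nitrogen. Each member gives a five-membered ring with sulfur bonded to oxygen, the isopropyl group on C2 and that member's group on C7.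

Two barriers that lie 1.0 kcal/mol or less apart count as too close to call; the two barriers have the same kind of zero: the separated molecules; the barriers are given at B3LYP-D3(BJ)/def2-SVP, in the gas phase, all of them; both kinds of energy are computed on one set of geometries, optimised at B3LYP-D3(BJ)/def2-SVP, with the harmonic frequencies from there; a zero-point-corrected energy holds the electronic energy and the zero-point energy of the harmonic vibrations. Each member's transition state is the exo one; the endo paths are not compared here.

In electronic energy the barrier is 9.8 kcal/mol for the 2-furyl member and 5.6 kcal/mol for the dimethylcarbamoyl member: the dimethylcarbamoyl member has the lower barrier, by 4.2 kcal/mol.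

In the zero-point-corrected energy, the 2-furyl member has a barrier of 11.1 kcal/mol and the dimethylcarbamoyl member one of 7.7 kcal/mol: the dimethylcarbamoyl member has the lower barrier, by 3.4 kcal/mol.

From electronic energy to the zero-point-corrected energy the 2-furyl member's barrier moves by +1.3 kcal/mol and the dimethylcarbamoyl member's by +2.1 kcal/mol; with its sign, as the dimethylcarbamoyl member's barrier less the 2-furyl member's, the gap reads -4.2 kcal/mol and then -3.4 kcal/mol: a move of 0.8 kcal/mol.

Across 436 counted pairs of 356 reactions in this class, a single barrier moves by a median of 1.5 kcal/mol, the gap of a pair by a median of 0.1 kcal/mol, signs left aside; eight of ten gaps stay within 0.3 kcal/mol; the order that is called in electronic energy, in 297 pairs, stands in the zero-point-corrected energy in 288, is turned round in none and is too close to call in 9; this pair is among those counted.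

If a further pair of this class is in question, the gap in the zero-point-corrected energy is estimated as the gap in electronic energy, plus or minus 0.3 kcal/mol in eight cases of ten; a single barrier is another matter: its median move, 1.5 kcal/mol, is at least twice the gap's, 0.1 kcal/mol; none of these numbers says how accurate the harmonic treatment is.

This pair's gap moves by 0.8 kcal/mol, beyond the allowance of 0.3 kcal/mol; the pair's order holds: the dimethylcarbamoyl member has the lower barrier in electronic energy and in the zero-point-corrected energy.

How often such an estimate holds was counted on some computed cases of the class; for further cases it may hold less often.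

Oxidised sulfur needs a larger basis than def2-SVP. The electronic barriers are better taken from ωB97M-V/def2-TZVP, which on the same geometries gives 21.2 kcal/mol for the 2-furyl member and 17.8 kcal/mol for the dimethylcarbamoyl member.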